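Bonds to make and break in `C[B-:1](C)([CH2:7][CH:6]=[CH2:5])[N+:3](C(F)F)=[CH2:8]>>C[B:1](C)[N:3](C(F)F)[CH2:8][CH2:5][CH:6]=[CH2:7]`: C5-C8 forms, C7-B1 breaks. The step drawn here, read from left to right, is a transfer of the allyl group from boron to the imine carbon within the adduct of an allylborane with an imine, over a ring of six, giving an aminoborane. Left side: the reactant is one overall neutral molecule with two formal charges, negative on B1 and positive on N3. B1 has four neighbours, namely two methyl groups, N3 and C7. C7 is the methylene of the allyl group that is bonded to boron; from it the chain runs through C6, which bears one hydrogen, to C5, a bare methylene end. N3 carries a difluoromethyl group and C8, and C8 is a second methylene end, with two hydrogens and no other substituent. Right side: the product has no formal charges. B1 has three neighbours, its two methyl groups and N3, and it is the boron of the aminoborane. The new C5-C8 bond joins the two methylene ends. C5-C6 drops to a single bond, N3-C8 drops to a single bond, and C6-C7 rises to a double bond. C7 is now a terminal methylene, bonded to C6 alone among the heavy atoms. The chain on N3 reads C8, C5, C6, C7, a butenyl group. Each reaction energy is taken between the reactant and the product, each at its lowest located minimum; one set of geometries, optimised at B3LYP-D3(BJ)/def2-SVP, serves both levels; the comparison is of electronic energies in the gas phase. For this step the calculation gives a reaction energy of -38.3 kcal/mol at B3LYP-D3(BJ)/def2-SVP and of -37.8 kcal/mol at B3LYP-D3(BJ)/def2-TZVP: the reaction energy shifts by +0.5 kcal/mol. In this class, with 42 steps counted, the shift has its median at +0.8 kcal/mol; +0.1 kcal/mol to +1.2 kcal/mol holds eight of ten; this step, one of those counted, lies inside that span. For a further step of this class, add 0.8 kcal/mol to the value at B3LYP-D3(BJ)/def2-SVP, and the result estimates that step's reaction energy at B3LYP-D3(BJ)/def2-TZVP, allowing 0.7 kcal/mol, that span's farthest reach from its median; that margin is on the change of level alone. Applied to this step, the rule turns -38.3 kcal/mol into -37.5 kcal/mol (plus 0.8 kcal/mol); the calculation at B3LYP-D3(BJ)/def2-TZVP has -37.8 kcal/mol, a gap of 0.3 kcal/mol, inside the margin.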